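How does this sulfine join the alkyne, and how high is the barrier on the way?

Start from the drawing: `CC(C)/[CH:9]=[S+:8]/[O-:7].c1coc(C[C:6]#[CH:4])n1>>CC(C)[C@H:9]1[S:8][O:7][C:6](Cc2ncco2)=[CH:4]1`. On the left, C9 carries an isopropyl group and one hydrogen, and it is drawn with a double bond to S8. S8 bears a formal positive charge and is joined to O7, which bears a formal negative charge. The three atoms C9, S8 and O7 make a chain, and its two ends are C9 and O7. In the alkyne, C4 is the terminal carbon and carries one hydrogen. C6 carries a methylene group. That methylene group links to a five-membered ring holding one oxygen and one nitrogen.

Now compare the two sides. C9-C4 and O7-C6 are new bonds, so two bonds form, and the chain and the alkyne close into a ring of C9, S8, O7, C6 and C4. C9-S8 drops to a single bond. C4-C6 is drawn triple on the left and double on the right. The formal charges on S8 and O7 are gone on the right. C9 keeps its isopropyl group, and C6 keeps its methylene group, which now stands beside O7 in the ring.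

The step drawn here, read from left to right, is a 1,3-dipolar cycloaddition of a sulfine (a thiocarbonyl oxide) to an alkyne.

Two conventions are needed to follow the path. Unless something else is named, an energy here is an electronic energy at B3LYP-D3(BJ)/def2-SVP in the gas phase, and a barrier is counted from the complex of the two partners. Also, by bond order is meant the Wiberg bond order in the IAO basis.

Take the pair C9 and C4 and the pair O7 and C6, and watch the distance within each. At 4% of the stretch of the path in which the bonds change the electronic energy at B3LYP-D3(BJ)/def2-SVP in the gas phase is 11.7 kcal/mol above the complex of the two partners, with C9-C4 at 2.56 Å (bond order 0.07), O7-C6 at 2.61 Å (0.05).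

Where does the transition state lie? The transition state lies at 36% of the stretch of the path in which the bonds change.

How far have the bond changes come there? Judged by how far the bond changes have come at the transition state, 30% on average (under 40% early, over 60% late), the transition state is early; the per cent of the stretch says where it lies on the way, which is another measure.

And how high does the transition state stand? The climb comes out as a barrier of 19.7 kcal/mol in electronic energy above the complex of the two partners at B3LYP-D3(BJ)/def2-SVP in the gas phase. Beside it stands a barrier of 26.2 kcal/mol in electronic energy above the complex of the two partners at ωB97M-V/def2-TZVP//B3LYP-D3(BJ)/def2-SVP in the gas phase.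

The path runs in one stage.

Return to the same two pairs, C9 and C4, O7 and C6. At 96% of the stretch of the path in which the bonds change the electronic energy at B3LYP-D3(BJ)/def2-SVP in the gas phase is 38.0 kcal/mol below the complex of the two partners, with C9-C4 at 1.58 Å (bond order 0.98), O7-C6 at 1.48 Å (0.95). At 96% of that stretch the path is not yet at its end: the energy there lies 21.1 kcal/mol above the minimum at the product end of the path. For the whole step the calculation gives a -59.1 kcal/mol reaction energy in electronic energy between the minima at the two ends of the path at B3LYP-D3(BJ)/def2-SVP in the gas phase. The def2-SVP basis is too small for the bonds of oxidised sulfur. On the same geometries the more reliable ωB97M-V/def2-TZVP gives this step a reaction energy of -49.7 kcal/mol.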